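The question is what happens to the barrier and the transition state of a nitrone-alkyne cycloaddition when the group on the alkyne's methylene is changed from 3-furyl to methoxycarbonyloxy. As drawn, the 3-furyl member is `C/[CH:8]=[N+:9](/C)[O-:7].c1cc(C[C:3]#[CH:1])co1>>C[C@H:8]1[N:9](C)[O:7][C:3](Cc2ccoc2)=[CH:1]1`, and the methoxycarbonyloxy member is `C/[CH:8]=[N+:9](/C)[O-:7].COC(=O)OC[C:3]#[CH:1]>>COC(=O)OC[C:3]1=[CH:1][C@H:8](C)[N:9](C)[O:7]1`. In both, the nitrone carbon C8 carries a methyl group and a hydrogen, N9 carries a methyl group, and O7 bears the formal negative charge. On the alkyne, C1 is the terminal carbon with its hydrogen, and C3 carries the methylene. The varied group is bound to that methylene, and neither the group nor the methylene gains or loses a bond. Two bonds form, C8-C1 and O7-C3, and they close a five-membered ring.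

The forecaster reasoned that the alkyne would act as the acceptor partner toward a nitrone bearing only alkyl groups. It expected the methoxycarbonyloxy group to pull electron density out of the triple bond by induction through the methylene. The 3-furyl group was expected to be mildly donating or neutral. The forecaster concluded that the methoxycarbonyloxy member would have the lower barrier, and it expected the gap to come from that polarization of the triple bond.

For the energies, the level is ωB97M-V/def2-TZVP//B3LYP-D3(BJ)/def2-SVP in the gas phase and the energies are given in electronic energy, unless something else is named; a barrier is counted from the separated molecules. As to the order of the two barriers, the blind forecast that the methoxycarbonyloxy member would have the lower barrier holds: the barrier in electronic energy above the separated molecules at ωB97M-V/def2-TZVP//B3LYP-D3(BJ)/def2-SVP in the gas phase for the methoxycarbonyloxy member, 10.9 kcal/mol, is lower than that for the 3-furyl member, 13.3 kcal/mol. The blind forecast of 1.2 kcal/mol for the gap by which the methoxycarbonyloxy member would lie below the other, both barriers taken in electronic energy above the separated molecules at ωB97M-V/def2-TZVP//B3LYP-D3(BJ)/def2-SVP in the gas phase, came out 1.2 kcal/mol too small, which counts as a hit. Read across the pair, the barrier in electronic energy above the separated molecules at ωB97M-V/def2-TZVP//B3LYP-D3(BJ)/def2-SVP in the gas phase of the 3-furyl member lies 2.4 kcal/mol above that of the methoxycarbonyloxy member.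

Next come the transition states. O7-C3 forms at the carbon next to the methylene, and C8-C1 forms at the terminal carbon. For these structures, by bond order is meant the Wiberg bond order in the IAO basis, by charge the IAO charge, at B3LYP-D3(BJ)/def2-SVP. The two members are about the same in the C8-C1 distance, the O7-C3 distance, the charge on C8 and the charge on C1, all at the transition state. At the two ends of O7-C3, the calculation has 0.03 e on C3 at the transition state of the 3-furyl member and -0.47 e on O7. Beside these stand 0.01 e on C3 at the transition state of the methoxycarbonyloxy member and -0.45 e on O7. The transition state is early in both members.

Where the step ends, the reaction energy in electronic energy between the separate, relaxed molecules of the two sides at ωB97M-V/def2-TZVP//B3LYP-D3(BJ)/def2-SVP in the gas phase for the methoxycarbonyloxy member, -51.1 kcal/mol, and that for the 3-furyl member, -51.4 kcal/mol, are about the same. For the level of the geometries, the barrier in electronic energy above the separated molecules at B3LYP-D3(BJ)/def2-SVP in the gas phase for the 3-furyl member, 7.5 kcal/mol, is higher than that for the methoxycarbonyloxy member, 5.7 kcal/mol.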